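`COC(=O)C[S:6][O:4][CH2:8][C:1]#[C:5]C(=O)OC`

A methyl ester group sits directly on C5, and a second methyl ester group sits on the methylene carbon joined to S6, in `COC(=O)C[S:6][O:4][CH2:8][C:1]#[C:5]C(=O)OC>>COC(=O)C[S@:6]([C:5](C(=O)OC)=[C:1]=[CH2:8])=[O:4]`. As drawn, from left to right, this step is a [2,3]-sigmatropic rearrangement of a propargylic sulfenate to an allenyl sulfoxide. The left side is an open chain: S6 holds the ester-bearing methylene and O4, O4 holds the methylene carbon C8, and C8 is joined to C1, which shares a triple bond with C5. The right side is a sulfoxide whose sulfur S6 is drawn with a defined configuration and has two carbon partners, the ester-bearing methylene and C5. C5, C1 and C8 make up the allene, with C1 as its middle carbon and C8 as a terminal methylene. The new bond is C5-S6, and C8-O4 is lost. O4-S6 and C1-C8 each rise to a double bond. C5-C1 is a triple bond on the left side and a double bond on the right. At the transition state the reacting atoms form a ring of five atoms. The geometries come from B3LYP-D3(BJ)/def2-SVP and stay the same at both levels; all energies are electronic energies in the gas phase; a reaction energy is the difference between the reactant and the product, each at its lowest located minimum. For this step the calculation gives a reaction energy of 1.4 kcal/mol at B3LYP-D3(BJ)/def2-SVP and of -10.3 kcal/mol at B3LYP-D3(BJ)/def2-TZVP; that is a shift of -11.7 kcal/mol; the two levels give the reaction energy opposite signs. In this class, with 89 steps counted, the shift has a median of -11.8 kcal/mol, eight of ten from -12.8 kcal/mol to -11.3 kcal/mol; this step is among those counted and lies inside that span. With a further step of this class in hand, the reaction energy at B3LYP-D3(BJ)/def2-TZVP is estimated as the one at B3LYP-D3(BJ)/def2-SVP less 11.8 kcal/mol, give or take 1.0 kcal/mol, as far as that span reaches from the median; it is the shift's spread that the margin measures: how near either level comes to the true value is another matter. For this step the rule yields 1.4 kcal/mol less 11.8 kcal/mol, that is -10.4 kcal/mol, against -10.3 kcal/mol at B3LYP-D3(BJ)/def2-TZVP, 0.1 kcal/mol away, inside the margin.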